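Student: Can you take me through this reaction along its path, from the two molecules to the ring?

Tutor: Gladly. We start with the drawing and read what it offers: `[CH:2]#[N+:7][CH2-:6].COC(=O)O[CH:8]=[C:3](C)C>>COC(=O)O[C@H:8]1[CH2:6][N:7]=[CH:2][C:3]1(C)C`.

Take the left partner on its own, `[CH:2]#[N+:7][CH2-:6]`. C2 carries one hydrogen and is joined by a triple bond to N7, which bears a positive formal charge. N7 is also bonded to C6, a methylene end with a negative formal charge. The right partner is `COC(=O)O[CH:8]=[C:3](C)C`. C8 carries one hydrogen and an oxygen, and that oxygen leads on to a methyl carbonate group. C3 is the neighbouring carbon, joined to C8 by a double bond, and it carries two methyl groups. So one end of this double bond bears the oxygen and the other end bears the two methyl groups.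

Now the right side of the arrow, `COC(=O)O[C@H:8]1[CH2:6][N:7]=[CH:2][C:3]1(C)C`. The product holds a five-membered ring with one nitrogen in it. Two bonds form, C2-C3 and C6-C8, and C3-C8 drops to a single bond. C2 is now joined to N7 by a double bond, and C6 is a ring methylene between N7 and C8. C8 still carries the carbonate oxygen and C3 still carries both methyl groups, so these groups stand on neighbouring ring atoms.

As drawn, from left to right, this step is a 1,3-dipolar cycloaddition of a nitrile ylide to an alkene.

Two things are open: where the transition state lies, and whether the two new bonds change together or one after the other.

Two conventions come next. Here the level is B3LYP-D3(BJ)/def2-SVP in the gas phase, energies are told in electronic energy and a barrier is measured from the complex of the two partners, save where something else is named. Also, bond orders are Wiberg bond orders in the IAO basis.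

Look at the two pairs of atoms that the new bonds join, C2 with C3 and C6 with C8. 26% of the way along the stretch of the path in which the bonds change, the electronic energy at B3LYP-D3(BJ)/def2-SVP in the gas phase lies 13.6 kcal/mol above the complex of the two partners; C2-C3 measures 2.43 Å (bond order 0.19), C6-C8 measures 2.50 Å (0.19).

Where does the transition state lie? The transition state lies at 31% of the stretch of the path in which the bonds change. How high does it stand? The climb comes out as a barrier of 14.0 kcal/mol above the complex of the two partners, in electronic energy at B3LYP-D3(BJ)/def2-SVP in the gas phase. Beside it stands a barrier of 15.4 kcal/mol above the complex of the two partners, in electronic energy at ωB97M-V/def2-TZVP//B3LYP-D3(BJ)/def2-SVP in the gas phase. How far have the bond changes come at that point? Judged by how far the bond changes have come at the transition state, 26% on average (under 40% early, over 60% late), the transition state is early; the per cent of the stretch says where it lies on the way, which is another measure.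

Do C2-C3 and C6-C8 change together or one after the other? Along the path C6-C8 and C2-C3 change together. Where along the stretch does each reach its midpoint? C2-C3 is half changed at 49% of the stretch of the path in which the bonds change, and C6-C8 is half changed at 48% of that stretch.

Now read C2-C3 and C6-C8 once more. 51% of the way along the stretch of the path in which the bonds change, the electronic energy at B3LYP-D3(BJ)/def2-SVP in the gas phase lies 7.4 kcal/mol above the complex of the two partners; C2-C3 measures 2.17 Å (bond order 0.51), C6-C8 measures 2.23 Å (0.53). From the point at 51% of that stretch the energy has 68.7 kcal/mol yet to fall to the minimum at the product end of the path. The calculation gives a -61.3 kcal/mol reaction energy between the minima at the two ends of the path, in electronic energy at B3LYP-D3(BJ)/def2-SVP in the gas phase. On the same geometries the more reliable ωB97M-V/def2-TZVP gives this step a reaction energy of -70.6 kcal/mol.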